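The groups on and next to the reacting atoms can be read straight off the drawing: `COC(=O)[C:1]1=[CH:3][C@@H:5]2C[C@@H]([N+](=O)[O-])[C@H:2]1[O:6][C:4]2=O>>COC(=O)[C:1]1=[CH:2][C@H]([N+](=O)[O-])C[CH:5]=[CH:3]1.O=[C:4]=[O:6]`. The step drawn here, read from left to right, is a retro-Diels-Alder loss of carbon dioxide from the bicyclic adduct of a 2-pyrone and an alkene. C1 carries the methyl ester and is double-bonded to C3, which bears one hydrogen. C2 carries one hydrogen and O6, and its other neighbours are C1 and the carbon with the nitro group. C5 carries one hydrogen and the carbonyl carbon C4, and its other neighbours are C3 and a methylene group. O6 and C4 make up a lactone bridge from C2 to C5, and C4 also holds the carbonyl oxygen. The reactant has a six-membered carbon ring as well, in which the nitro-bearing carbon stands between C2 and the methylene group. Two bonds break: C5-C4 and C2-O6. O6-C4 rises to a double bond. In the carbon ring, C1-C2 rises to a double bond, C5-C3 rises to a double bond, and C3-C1 drops to a single bond. One product is a cyclohexadiene with the methyl ester on C1 and the nitro group on the ring carbon beside C2, and the methylene group lies between that carbon and C5. The other product is carbon dioxide, built from C4, O6 and the carbonyl oxygen. Barriers are heights above the reactant at its lowest located minimum; the barriers told here are electronic energies, all at B3LYP-D3(BJ)/def2-SVP; a solvent model enters by single points alone, on the geometries optimised in the gas phase. This step's barrier stands at 32.0 kcal/mol in the gas phase and at 31.9 kcal/mol in a conductor-like polarizable continuum model of toluene; that makes a shift of -0.1 kcal/mol. Across the 400 steps counted in this class, the median of the shifts is -0.9 kcal/mol, and -1.2 kcal/mol to -0.3 kcal/mol is the span of eight in ten; this step is one of the counted; it lies above that span. If a further step of this class is in question, to get the barrier in the conductor-like model of toluene, take 0.9 kcal/mol off the one in the gas phase, plus or minus 0.6 kcal/mol, the span's greatest distance from the median; the margin is as wide as the shift scatters in the class and says nothing of a model's accuracy; with 0.6 kcal/mol of margin on 0.9 kcal/mol, eight cases of ten share the sign of the shift, while its size runs from -1.2 kcal/mol to -0.3 kcal/mol. This step's barrier by the rule is 32.0 kcal/mol less 0.9 kcal/mol, which is 31.1 kcal/mol, and the calculation in the conductor-like model of toluene has 31.9 kcal/mol, so that 0.8 kcal/mol lies between the two, outside the margin; without the 0.9 kcal/mol of the rule the gap is 0.1 kcal/mol, the smaller of the two: here the 0.9 kcal/mol takes the estimate further off.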